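Bonds to make, from `[CH2:4]=[NH+:9][CH2-:7].C[C:5]#[C:8]C1CCCC1>>C[C:5]1=[C:8](C2CCCC2)[CH2:7][NH:9][CH2:4]1`: C4-C5 and C7-C8, both new. The step drawn here, read from left to right, is a 1,3-dipolar cycloaddition of an azomethine ylide to an alkyne. The ylide is a three-atom chain, C4, N9, C7, and it carries hydrogens alone: C4 is a methylene end double-bonded to N9, N9 holds one hydrogen and the formal positive charge, and C7 is a methylene end with the formal negative charge. The alkyne is internal, with C5 triple-bonded to C8. C5 bears a methyl group and C8 bears a cyclopentyl group, so the two alkyne carbons are differently substituted. C5 bonds to C4 and C8 bonds to C7. Nothing breaks as drawn. C4-N9 drops to a single bond, and C5-C8, triple in the alkyne, is drawn double in the product. The product is neutral, with both formal charges gone, and it holds a five-membered ring of N9, C4, C5, C8 and C7. N9 keeps its hydrogen there as a neutral ring amine, and the ring's one double bond lies between the two substituted carbons. Barriers are told in electronic energy, at B3LYP-D3(BJ)/def2-SVP; the geometries are those optimised in the gas phase, and a solvent model enters by single-point energies on them; every barrier is taken from the separated molecules. The barrier of this step is 2.6 kcal/mol in the gas phase, 3.8 kcal/mol in a conductor-like polarizable continuum model of toluene: the change of medium shifts the barrier by +1.2 kcal/mol. In the class as counted, 208 steps, the barrier shifts by a median of +1.5 kcal/mol, in eight of ten steps by +1.0 kcal/mol to +1.8 kcal/mol; this step is not one of the counted; it lies within that span. When a further step of the class is taken up, to get the barrier in the conductor-like model of toluene, add 1.5 kcal/mol to the one in the gas phase, the margin being 0.5 kcal/mol (so far does the span reach from its median); the margin speaks of the shift alone and leaves open whether the continuum model is right. With this step's own numbers the rule reads 2.6 kcal/mol plus 1.5 kcal/mol, or 4.1 kcal/mol, beside 3.8 kcal/mol computed in the conductor-like model of toluene, a distance of 0.3 kcal/mol, inside the margin; without the 1.5 kcal/mol of the rule the gap is 1.2 kcal/mol.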